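`O=[c:8]1[o:9][c:2](C2CC2)[n:6][s:3]1>>O=[C:8]=[O:9].C1CC1[C:2]#[N+:6][S-:3]`

`O=[c:8]1[o:9][c:2](-c2ccc(Cl)cc2)[n:6][s:3]1>>O=[C:8]=[O:9].Clc1ccc([C:2]#[N+:6][S-:3])cc1`

One class holds both reactions shown: taken from left to right as drawn, either one is a loss of carbon dioxide from a 1,3,4-oxathiazol-2-one to a nitrile sulfide.

The cyclopropyl member and the 4-chlorophenyl member share one five-membered ring on the left-hand side: it runs through C2, N6, S3, C8 and O9 and closes back on C2, with a carbonyl oxygen on C8. Each left-hand side is a single molecule, and each right-hand side is two: carbon dioxide, built from C8, O9 and the carbonyl oxygen, and an open-chain nitrile sulfide, built from C2, N6 and S3. Two ring bonds are gone on the right-hand side, C2-O9 and S3-C8. No pair of atoms is bonded on the right-hand side that was unbonded on the left-hand side. Two bonds are drawn differently: C2-N6 is a triple bond on the right-hand side, and C8-O9 a double bond. The nitrile sulfide carries formal charges, positive on N6 and negative on S3. The group that is changed is the substituent on C2: a cyclopropyl ring in the cyclopropyl member, a 4-chlorophenyl ring in the 4-chlorophenyl member. On the left-hand side it sits directly on C2, an atom of the ring whose bonds change. On the right-hand side it sits on that same atom, at the carbon end of the chain C2, N6, S3.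

The same structures, optimised at B3LYP-D3(BJ)/def2-SVP, are used for both kinds of energy, and the harmonic frequencies come from that level; lower means further towards the negative; at 1.0 kcal/mol or less apart, two reaction energies are too close to call; one definition serves both members: right-hand side less left-hand side, taken between the separate, relaxed molecules of the two sides; the level B3LYP-D3(BJ)/def2-SVP and the gas phase are common to the four reaction energies; a molecule's zero-point-corrected energy takes in, beside the electronic energy, the energy that its harmonic vibrations keep at absolute zero. In electronic energy the reaction energy of the cyclopropyl member is 16.2 kcal/mol and that of the 4-chlorophenyl member 14.8 kcal/mol; the two differ by 1.4 kcal/mol, with the 4-chlorophenyl member the lower. In the zero-point-corrected energy, 13.5 kcal/mol is computed as the reaction energy of the cyclopropyl member, 12.3 kcal/mol as that of the 4-chlorophenyl member, so that the 4-chlorophenyl member lies 1.2 kcal/mol lower. The 4-chlorophenyl member's reaction energy less the cyclopropyl member's equals the energy of an exchange on paper, in which the 4-chlorophenyl member's reaction runs forwards and the cyclopropyl member's backwards. The shifts from electronic energy to the zero-point-corrected energy are -2.7 kcal/mol (the cyclopropyl member) and -2.5 kcal/mol (the 4-chlorophenyl member); the difference reads -1.4 kcal/mol in electronic energy and -1.2 kcal/mol in the zero-point-corrected energy and so changes by 0.2 kcal/mol. In this class, where 189 pairs of 157 reactions are counted, one reaction energy shifts by 2.5 kcal/mol and a pair's difference by 0.1 kcal/mol (median sizes); in eight pairs out of ten the difference changes by 0.1 kcal/mol at most; a lower member can be named in electronic energy in 50 pairs: in the zero-point-corrected energy the same member is lower in 48, the other in none, and the call is too close in 2; this pair was itself counted. On a further pair from this class, the difference in electronic energy serves as the estimate in the zero-point-corrected energy, to within 0.1 kcal/mol eight times out of ten; in 48 of the 50 ranked pairs the lower member stays the same; the 0.1 kcal/mol of a difference compares with 2.5 kcal/mol for a reaction energy on its own: at least double; the accuracy of the harmonic treatment is not what these counts test. For this pair the rule is off by 0.2 kcal/mol, a miss outside the 0.1 kcal/mol that covers eight pairs in ten; the ranking is the same both times: the 4-chlorophenyl member lies lower in electronic energy and in the zero-point-corrected energy.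

How often such an estimate holds was counted on some computed cases of the class; for further cases it may hold less often.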